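Which bonds have to be made and which broken in `O=C1CC[N+:1](=[CH2:4])[N-:9]1.c1csc([C:8]#[CH:5])c1>>O=C1CC[N:1]2[CH2:4][CH:5]=[C:8](c3cccs3)[N:9]12`?

Two bonds have to be made, C4-C5 and N9-C8, and none has to be broken outright. As drawn, from left to right, this step is a 1,3-dipolar cycloaddition of an azomethine imine to an alkyne.

Take the azomethine imine, `[CH2:4]=[N+:1]1CCC(=O)[N-:9]1`. Its five-membered ring holds N1, N9, a carbonyl carbon and two methylene carbons. N1 carries the formal positive charge and a double bond to C4, a methylene end outside the ring. N9 carries the formal negative charge and is bonded to the carbonyl carbon. The alkyne, `[CH:5]#[C:8]c1cccs1`, is terminal: C5 bears the hydrogen, and C8 is bonded to the thiophene ring at the ring carbon next to sulfur.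

In the product, `O=C1CC[N:1]2[CH2:4][CH:5]=[C:8](c3cccs3)[N:9]12`, C4 is bonded to C5, and N9 is bonded to C8. C4-N1 drops to a single bond, and C5-C8, a triple bond in the alkyne, drops to a double bond. Both formal charges are gone. N1, C4, C5, C8 and N9 make up a new five-membered ring, which shares N1 and N9 with the ring of the azomethine imine.

Barriers are told in electronic energy, at B3LYP-D3(BJ)/def2-SVP; the zero of every barrier is the separated molecules; no structure was relaxed in a solvent model: each such model acts on the gas-phase geometries as they are. This step's barrier is 2.6 kcal/mol in the gas phase and 7.2 kcal/mol in a conductor-like polarizable continuum model of acetonitrile; that makes a shift of +4.6 kcal/mol. Looking at all 187 counted steps of this class, the barrier shifts by a median of +3.1 kcal/mol, in eight of ten steps by +1.7 kcal/mol to +5.7 kcal/mol; this step, itself counted, lies within that span. When a further step of the class is taken up, add 3.1 kcal/mol to the value in the gas phase, and the result estimates that step's barrier in the conductor-like model of acetonitrile; the margin on that is 2.6 kcal/mol, the span's greatest distance from the median; the margin tells how well the one medium's barrier can stand in for the other's, nothing on the continuum model's accuracy; the margin of this class is larger than half of its median shift (2.6 kcal/mol against 3.1 kcal/mol): in eight of ten counted steps the barrier shifts the same way, by +1.7 kcal/mol at one end and +5.7 kcal/mol at the other. This step's barrier by the rule is 2.6 kcal/mol plus 3.1 kcal/mol, which is 5.7 kcal/mol; the barrier computed in the conductor-like model of acetonitrile is 7.2 kcal/mol; the two lie 1.5 kcal/mol apart, inside the margin; without the 3.1 kcal/mol of the rule the gap is 4.6 kcal/mol.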